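How far does the barrier for this loss of sulfur dioxide depend on the calculation behind it, and what can I allow for on a next step of the same class?

Let us start with the groups at the reacting atoms in `O=[S:6]1(=O)[CH2:1][CH:9]=[CH:2][CH:5]=[C:8](Cl)[CH2:7]1>>O=[S:6]=O.Cl[C:8](/[CH:5]=[CH:2]\[CH:9]=[CH2:1])=[CH2:7]`. S6 carries two oxygens, each doubly bonded, and stands in a seven-membered ring between the methylene carbons C1 and C7. C7 is bonded to C8, which bears the chlorine and is doubly bonded to C5. C1 is bonded to C9, which bears a hydrogen and is doubly bonded to C2. C2 and C5 are joined by a single bond.

The step drawn here, read from left to right, is a cheletropic loss of sulfur dioxide from a 2,7-dihydrothiepine 1,1-dioxide to a hexa-1,3,5-triene whose middle double bond is cis along the chain.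

Two bonds break, C1-S6 and C7-S6, and S6 departs with both its oxygens as sulfur dioxide. The ring is gone, and an open chain of six carbons remains, with C1 and C7 as its methylene ends. C1-C9 rises to a double bond, C2-C5 rises to a double bond, and C8-C7 rises to a double bond. C9-C2 drops to a single bond, and C5-C8 drops to a single bond.

Electronic energies in the gas phase, barriers from the reactant at its lowest located minimum; both levels on geometries from B3LYP-D3(BJ)/def2-SVP. From B3LYP-D3(BJ)/def2-SVP to B3LYP-D3(BJ)/def2-TZVP this step's barrier goes from 19.6 kcal/mol to 24.6 kcal/mol: by +5.0 kcal/mol. That move has a median of +4.9 kcal/mol in its class (137 steps computed alike) and runs from +4.3 kcal/mol to +5.3 kcal/mol in eight of ten: this step lies inside that span. For a next step of this class computed alike, add the class's median to its barrier at B3LYP-D3(BJ)/def2-SVP and allow 0.6 kcal/mol either way for the barrier at B3LYP-D3(BJ)/def2-TZVP: in the class itself that held for eight of ten or more of the steps. Left as they are, this step's two barriers are 5.0 kcal/mol apart; with the median added the sum reads 24.5 kcal/mol and misses by 0.1 kcal/mol: within the allowance. This step is one of the 137 steps counted. With the geometries unchanged, a better level, ωB97M-V/def2-TZVP, gives this step a barrier of 36.2 kcal/mol.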